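Student: For `C1C[N+:5]([O-:7])=[CH:8]C1.C[C:6](C)=[N:1]C(F)(F)F>>C[C:6]1(C)[O:7][N:5]2CCC[C@@H:8]2[N:1]1C(F)(F)F`, I keep meeting several numbers for the barrier, so what does "the barrier" mean here?

Tutor: Two bonds have to form: C8-N1 and O7-C6. On the other side of the ledger, C8-N5 drops to a single bond, and N1-C6 drops to a single bond. As drawn, O7 carries the negative charge and N5 the positive one, C6 bears two methyl groups, and N1 bears the trifluoromethyl group. The new ring holds C8, N5, O7, C6 and N1, five atoms in all. The step drawn here, read from left to right, is a 1,3-dipolar cycloaddition of a nitrone to an imine.

There is one saddle point between these structures, and you can ask three things about it. How high does it stand? In which kind of energy? Counted from where?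

Let us fix a convention to begin with. Unless something else is named, an energy here is an electronic energy at ωB97M-V/def2-TZVP on geometries from B3LYP-D3(BJ)/def2-SVP in the gas phase and a barrier is counted from the separated molecules. On that footing the step has a barrier that comes to 5.1 kcal/mol above the separated molecules, in electronic energy at ωB97M-V/def2-TZVP//B3LYP-D3(BJ)/def2-SVP in the gas phase.

Now keep the zero and change the kind of energy, one term at a time. With the vibrations' ground-state term included, the step shows a barrier that comes to 6.8 kcal/mol above the separated molecules, in electronic energy with zero-point energy at ωB97M-V/def2-TZVP//B3LYP-D3(BJ)/def2-SVP in the gas phase. Enthalpy is next, and here the step has a barrier that comes to 6.0 kcal/mol above the separated molecules, in enthalpy at ωB97M-V/def2-TZVP//B3LYP-D3(BJ)/def2-SVP in the gas phase. Free energy comes after that, with a barrier that comes to 21.0 kcal/mol above the separated molecules, in free energy (harmonic, 1 atm) at ωB97M-V/def2-TZVP//B3LYP-D3(BJ)/def2-SVP in the gas phase.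

The soft vibrations can be handled differently. The treatment of low modes after Grimme gives each vibration an entropy between that of a harmonic oscillator and that of a free rotor, closer to the rotor the softer the vibration, while zero-point energy and enthalpy stay harmonic. With that treatment the step has a barrier that comes to 21.3 kcal/mol above the separated molecules, in free energy (low modes after Grimme, 1 atm) at ωB97M-V/def2-TZVP//B3LYP-D3(BJ)/def2-SVP in the gas phase.

The standard state is a further choice. Changing it in the harmonic treatment gives a barrier that comes to 19.1 kcal/mol above the separated molecules, in free energy (harmonic, 1 M) at ωB97M-V/def2-TZVP//B3LYP-D3(BJ)/def2-SVP in the gas phase. Changing it with the low modes after Grimme gives a barrier that comes to 19.4 kcal/mol above the separated molecules, in free energy (low modes after Grimme, 1 M) at ωB97M-V/def2-TZVP//B3LYP-D3(BJ)/def2-SVP in the gas phase.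

Until now every count began at the separated molecules. Now move the start of the count. From there the step shows a barrier that comes to 16.2 kcal/mol above the complex of the two partners, in electronic energy at ωB97M-V/def2-TZVP//B3LYP-D3(BJ)/def2-SVP in the gas phase. With zero-point energy it has a barrier that comes to 16.8 kcal/mol above the complex of the two partners, in electronic energy with zero-point energy at ωB97M-V/def2-TZVP//B3LYP-D3(BJ)/def2-SVP in the gas phase. In enthalpy the step has a barrier that comes to 15.6 kcal/mol above the complex of the two partners, in enthalpy at ωB97M-V/def2-TZVP//B3LYP-D3(BJ)/def2-SVP in the gas phase. Harmonic free energy gives a barrier that comes to 20.0 kcal/mol above the complex of the two partners, in free energy (harmonic, 1 atm) at ωB97M-V/def2-TZVP//B3LYP-D3(BJ)/def2-SVP in the gas phase. The low modes after Grimme give a barrier that comes to 18.8 kcal/mol above the complex of the two partners, in free energy (low modes after Grimme, 1 atm) at ωB97M-V/def2-TZVP//B3LYP-D3(BJ)/def2-SVP in the gas phase.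

How far apart do the two zeros lie? Counted from the complex of the two partners the barrier in electronic energy at B3LYP-D3(BJ)/def2-SVP in the gas phase is 14.9 kcal/mol higher than counted from the separated molecules. One caution: in a basis of this size each partner borrows the other's basis functions once the two are close, which lowers the complex and the transition state by a few kcal/mol against the separated molecules (basis-set superposition).

And where does the step lead? The step shows a -9.4 kcal/mol reaction energy between the minima at the two ends of the path, in electronic energy at B3LYP-D3(BJ)/def2-SVP in the gas phase. The step has a -15.0 kcal/mol reaction energy between the minima at the two ends of the path, in electronic energy at ωB97M-V/def2-TZVP//B3LYP-D3(BJ)/def2-SVP in the gas phase.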